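The forecaster thought at once of an ene-type addition with nitrogen in the ring. I keep that thought in mind and read the structures for myself before I go on.

Two reactants. One is `CN[C:6]#[N:3]`. The other is `C/[CH:8]=[C:2](/C)[NH2:5]`. The product is one molecule, `[H]/[N:5]=[C:2](\C)[CH:8](C)/[C:6](NC)=[N:3]\[H]`. I commit to the bookkeeping. C6-C8 forms. N3-H5 forms. N5-H5 breaks. In the drawings C2-C8 drops to a single bond, C2-N5 rises to a double bond, and the triple bond C6-N3 becomes a double bond. The reacting atoms are C8, C2, N5, H5, N3 and C6. At the transition state they form a ring of six atoms.

Now the forecaster's reasoning, which I retell in short. The forecaster reasoned that the lone pair on N5 pushes electron density onto C8 and makes that carbon a good nucleophile. The forecaster judged the cyano carbon C6 a poor electrophile, since the methylamino group was thought to donate into the cyano group. It reasoned that bending the linear cyano unit into the ring should cost energy as well. The methyl group on C8 was expected to get in the way somewhat. The forecaster argued that an ene reaction of a plain cyano group would have a high barrier, and that the amino donor should bring this down considerably. Attractive contacts between the two reactants were expected to help the transition state further. From all this the forecaster concluded on a middling barrier.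

Next the hydrogen. The forecaster expected the carbon-carbon bond to build negative charge on N3 and positive character at N5. The forecaster thought that handing a proton from one nitrogen to another should be easy once such charge is there. H5 was therefore expected to sit close to N5, with that bond stretched only a little, and N3 was expected to be at a distance from it. The forecaster pictured a carbon-carbon bond substantially made beside a hydrogen little moved, and it reasoned that the two should average out to a central transition state.

That is the forecast. I turn to the calculation.

The energies are electronic energies at B3LYP-D3/TZVP in the gas phase, each side as the set optimised it, each molecule on its own: the energies and the saddle point come from the RGD1 data set, which assigned the saddle point to this reaction with a trained classifier and reports no path followed from it at a DFT level. Ours are the bond orders (Wiberg, IAO basis) and the IAO charges, at B3LYP-D3(BJ)/def2-SVP on the set's geometries.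

I take the geometry of the ring before anything else. The new carbon-carbon contact comes out as C6-C8 measuring 1.92 Å at the transition state. Then the hydrogen, seen from the nitrogen that receives it. The optimised saddle point has N3-H5 measuring 1.52 Å. On this contact, the forecast of 1.55 Å for N3-H5 came out 0.03 Å too long, which counts as a hit. Now the same hydrogen seen from the nitrogen that gives it up. I find N5-H5 measuring 1.13 Å. The forecast of 1.10 Å for N5-H5 came out 0.03 Å too short, which counts as a hit.

Lengths are one measure. Bond orders are the other, and I want both. The ring shows C6-C8 with a bond order of 0.50, N3-H5 with a bond order of 0.27 and N5-H5 with a bond order of 0.63. The three bonds that only change their order read as C2-C8 with a bond order of 1.29, C2-N5 with a bond order of 1.44 and C6-N3 with a bond order of 2.24.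

How far has each bond come? For the carbon-carbon bond, C6-C8 has made 54% of its change in bond order. For the two bonds to hydrogen, N3-H5 has made 31% of its change in bond order, and N5-H5 has made 32% of its change in bond order. I set the carbon-carbon bond against each of them. At the transition state, C6-C8 is further along than N3-H5. Likewise, C6-C8 is further along than N5-H5 at the transition state. Over the whole set, the three forming and breaking bonds have made 39% of their change in bond order on average at the transition state. The calculation also assigns a synchronicity of 0.81 at the transition state. As to where the saddle point lies between the two sides, the blind forecast that the transition state would be central does not hold: the saddle point is early.

Last, the energies. I take the two sides before the height. The product side gives a reaction energy that comes to -21.6 kcal/mol. For the way back there is a reverse barrier above the product that comes to 40.6 kcal/mol. The forward direction has a barrier of 19.0 kcal/mol above the separate reactants. Against that number, the blind forecast of 25.0 kcal/mol for the barrier came out 6.0 kcal/mol too high.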